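We begin with the ring in which the bonds change, the ring of six reacting atoms at the saddle point, and we put the reaction on the board: `FC(F)S[C:1]([O:4][CH2:8][CH:5]=[CH2:9])=[S:7]>>FC(F)S[C:1](=[O:4])[S:7][CH2:9][CH:5]=[CH2:8]`. Going round that ring, we read S7, C1, O4, C8, C5 and C9. On the left, O4 carries the three-carbon allyl chain through C8, and S7 is doubly bonded to C1. On the right, S7 carries that chain through C9, and O4 is doubly bonded to C1. The sulfur bearing the difluoromethyl group stays on C1 on both sides. Reading across the arrow, we see that S7-C9 forms and O4-C8 breaks. C1-O4 rises to a double bond and S7-C1 drops to a single bond. In the chain, C8-C5 rises to a double bond and C5-C9 drops to a single bond. As drawn, from left to right, this step is a concerted [3,3] rearrangement of an O-allylic thiono compound to the S-allylic thiolo compound. The calculation finds the ring at the saddle point in a boat.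

The saddle point and the minima on both sides were optimised at B3LYP-D3(BJ)/def2-SVP, and every other level we take up today is a single point on those geometries. How high is the barrier, and how much energy does the step release? And at each of the other levels, what are those two numbers, and how far do they stand from the ones at the geometry's own level?

The setting, unless another is named: electronic energy, B3LYP-D3(BJ)/def2-SVP, the gas phase; a barrier is measured from the reactant at its lowest located minimum. For the step on the board, the calculation gives a barrier in electronic energy above the reactant at its lowest located minimum at B3LYP-D3(BJ)/def2-SVP in the gas phase that comes to 23.1 kcal/mol. The product side comes with a reaction energy in electronic energy between the reactant and the product, each at its lowest located minimum at B3LYP-D3(BJ)/def2-SVP in the gas phase that comes to -13.7 kcal/mol.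

Now we change the basis set alone, and the step has a barrier in electronic energy above the reactant at its lowest located minimum at B3LYP-D3(BJ)/def2-TZVP//B3LYP-D3(BJ)/def2-SVP in the gas phase that comes to 22.1 kcal/mol. Next to that barrier we write a reaction energy in electronic energy between the reactant and the product, each at its lowest located minimum at B3LYP-D3(BJ)/def2-TZVP//B3LYP-D3(BJ)/def2-SVP in the gas phase that comes to -15.8 kcal/mol.

We now change the density functional and go back to the basis set we started with, where the board carries a barrier in electronic energy above the reactant at its lowest located minimum at PBE0-D3(BJ)/def2-SVP//B3LYP-D3(BJ)/def2-SVP in the gas phase that comes to 26.9 kcal/mol. For the product side, we write a reaction energy in electronic energy between the reactant and the product, each at its lowest located minimum at PBE0-D3(BJ)/def2-SVP//B3LYP-D3(BJ)/def2-SVP in the gas phase that comes to -13.8 kcal/mol. Set against B3LYP-D3(BJ)/def2-SVP, PBE0-D3(BJ)/def2-SVP//B3LYP-D3(BJ)/def2-SVP raises the barrier, counted from the reactant at its lowest located minimum, by 3.8 kcal/mol, both in electronic energy in the gas phase.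

Keeping that density functional, we change the basis set once again and arrive at a barrier in electronic energy above the reactant at its lowest located minimum at PBE0-D3(BJ)/def2-TZVP//B3LYP-D3(BJ)/def2-SVP in the gas phase that comes to 26.2 kcal/mol. The product side now reads as a reaction energy in electronic energy between the reactant and the product, each at its lowest located minimum at PBE0-D3(BJ)/def2-TZVP//B3LYP-D3(BJ)/def2-SVP in the gas phase that comes to -15.8 kcal/mol. Set against B3LYP-D3(BJ)/def2-SVP, PBE0-D3(BJ)/def2-TZVP//B3LYP-D3(BJ)/def2-SVP raises the barrier, counted from the reactant at its lowest located minimum, by 3.1 kcal/mol, both in electronic energy in the gas phase.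

One level remains on our list, and it brings a barrier in electronic energy above the reactant at its lowest located minimum at ωB97X-D/def2-TZVP//B3LYP-D3(BJ)/def2-SVP in the gas phase that comes to 28.6 kcal/mol. With it goes a reaction energy in electronic energy between the reactant and the product, each at its lowest located minimum at ωB97X-D/def2-TZVP//B3LYP-D3(BJ)/def2-SVP in the gas phase that comes to -15.8 kcal/mol. Set against B3LYP-D3(BJ)/def2-SVP, ωB97X-D/def2-TZVP//B3LYP-D3(BJ)/def2-SVP raises the barrier, counted from the reactant at its lowest located minimum, by 5.5 kcal/mol, both in electronic energy in the gas phase.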